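Student: How high is the barrier for this ring closure, when one saddle point can be quoted as several numbers?

Tutor: Start with what is drawn. The open cation `[CH2:2]=[CH:7][C+]([CH:5]=[CH2:1])c1ccc(OC)cc1` carries a para-methoxyphenyl ring on its formally cationic carbon. That carbon also holds two vinyl groups: C7 and C5 sit next to it, and C2 and C1 are the methylene ends. The new bond C2-C1 forms between those ends. C2-C7 drops to a single bond, C5-C1 drops to a single bond, and the bond from the aryl-bearing carbon to either C5 or C7 rises to a double bond. The product `COc1ccc(C2=CCC[CH+]2)cc1` is a five-membered ring that keeps the aryl group.

From these structures the forecaster reasoned that the aryl ring would strongly stabilise the open cation. It reasoned that in the product the aryl ring would sit at a node of the allyl charge, so that its donation would no longer reach the charge. A sigma bond replacing a pi bond should pay for the closure, and the forecaster expected the lost aryl stabilisation to eat into that gain. The forecaster expected a mildly exothermic step. The forecaster argued that the stabilised cation would be reluctant to leave its form and would have to curl into a U shape, which would put the barrier above that of a bare pentadienyl cation.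

Now for numbers, and one convention comes first: energies are given in electronic energy at ωB97M-V/def2-TZVP//B3LYP-D3(BJ)/def2-SVP in the gas phase, unless something else is named, and a barrier is counted from the reactant at its lowest located minimum. The climb to the saddle point comes out as a barrier of 16.3 kcal/mol in electronic energy above the reactant at its lowest located minimum at ωB97M-V/def2-TZVP//B3LYP-D3(BJ)/def2-SVP in the gas phase. As to that climb, the blind forecast of 18.0 kcal/mol for the barrier in electronic energy above the reactant at its lowest located minimum at ωB97M-V/def2-TZVP//B3LYP-D3(BJ)/def2-SVP in the gas phase was 1.7 kcal/mol too high, which counts as a hit.

Now go from one kind of energy to the next. With zero-point energy included, the calculation arrives at a barrier of 15.5 kcal/mol in electronic energy with zero-point energy above the reactant at its lowest located minimum at ωB97M-V/def2-TZVP//B3LYP-D3(BJ)/def2-SVP in the gas phase. Enthalpy comes next, with a barrier of 14.8 kcal/mol in enthalpy above the reactant at its lowest located minimum at ωB97M-V/def2-TZVP//B3LYP-D3(BJ)/def2-SVP in the gas phase. The harmonic treatment brings a barrier of 16.2 kcal/mol in free energy (harmonic, 1 atm) above the reactant at its lowest located minimum at ωB97M-V/def2-TZVP//B3LYP-D3(BJ)/def2-SVP in the gas phase. Treating the low modes after Grimme gives a barrier of 16.1 kcal/mol in free energy (low modes after Grimme, 1 atm) above the reactant at its lowest located minimum at ωB97M-V/def2-TZVP//B3LYP-D3(BJ)/def2-SVP in the gas phase.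

The standard state of a free energy for dissolved species is the reference concentration at which every species is taken to stand, in place of a reference pressure. On that reference, the harmonic treatment stands at a barrier of 16.2 kcal/mol in free energy (harmonic, 1 M) above the reactant at its lowest located minimum at ωB97M-V/def2-TZVP//B3LYP-D3(BJ)/def2-SVP in the gas phase. The Grimme treatment on the same reference stands at a barrier of 16.1 kcal/mol in free energy (low modes after Grimme, 1 M) above the reactant at its lowest located minimum at ωB97M-V/def2-TZVP//B3LYP-D3(BJ)/def2-SVP in the gas phase.

That leaves the far end of the step. For the closed ring against the open cation, the calculation has a reaction energy in electronic energy between the separate, relaxed molecules of the two sides at ωB97M-V/def2-TZVP//B3LYP-D3(BJ)/def2-SVP in the gas phase that comes to -7.0 kcal/mol. The blind forecast of -4.0 kcal/mol for the reaction energy in electronic energy between the separate, relaxed molecules of the two sides at ωB97M-V/def2-TZVP//B3LYP-D3(BJ)/def2-SVP in the gas phase was 3.0 kcal/mol too high.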